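The forecaster had before it two drawn structures, the bonds that change, and nothing else: no energy, no distance, no geometry of any saddle point. The reactant is `O=[C:3](O)[CH2:1][NH:4]/[N:8]=[CH:6]/O` and the product is `O=[C:3](O)[C@H:6](O)/[N:8]=[NH+:4]/[CH2-:1]`.

What do the drawings say by themselves? In the reactant the carboxyl carbon C3 is attached to the methylene carbon C1, which is attached to N4, then N8, then C6, the carbon that bears a hydroxyl group. In the product C3 is attached to C6. C1-C3 breaks and C3-C6 forms. The product is drawn with a positive formal charge on N4 and a negative one on C1. The atoms C1, N4, N8, C6 and C3 are those that must come into one arrangement, and at the saddle point the reacting atoms form a ring of five atoms.

How high should the barrier be? The forecaster reasoned that the charge-separated product would lie well above the neutral reactant with no surroundings to steady the charges. It thought that the carboxyl carbon would migrate reluctantly, bound in part to both carbons in a poorly overlapping cyclic arrangement. The hydroxyl group and the carboxyl oxygens were expected to give no help with the negative charge growing on C1. The forecaster concluded that no easy route would exist and that the climb would be very high.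

Where on the path should the saddle point lie? The forecaster argued that a product so much higher in energy should pull the transition state toward itself. It expected the old bond to be largely gone and the new one to be rather advanced, and it expected both to stay long since the migrating carbon would bridge two sites.

Now to the computed geometry, beginning with the new bond. The optimised saddle point has C3-C6 measuring 2.09 Å at the transition state, against C3-C6 measuring 1.54 Å at the product end of the path. The blind forecast of 2.05 Å for C3-C6 at the transition state is 0.04 Å shorter than the calculated value and counts as a hit.

What of the old bond? It starts with C1-C3 measuring 1.52 Å at the reactant end of the path, and the saddle point shows C1-C3 measuring 2.48 Å at the transition state. Here the forecast of 2.15 Å for C1-C3 is 0.33 Å shorter than the calculated value.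

How does the molecule move at that point? The structure carries a single imaginary frequency of 559i cm-1. Within that mode C3-C6 makes up 52% of the stretching of the two forming and breaking bonds in the imaginary mode, and C1-C3 makes up 48% of the stretching of the two forming and breaking bonds in the imaginary mode.

How high is the climb? For what comes next, energies are given in electronic energy at ωB97M-V/def2-TZVP//B3LYP-D3(BJ)/def2-SVP in the gas phase, unless something else is named, and a barrier is counted from the minimum at the reactant end of the path. The product end of the path stands at a reaction energy of 30.7 kcal/mol in electronic energy between the minima at the two ends of the path at ωB97M-V/def2-TZVP//B3LYP-D3(BJ)/def2-SVP in the gas phase. For the saddle point the calculation gives a barrier of 78.4 kcal/mol in electronic energy above the minimum at the reactant end of the path at ωB97M-V/def2-TZVP//B3LYP-D3(BJ)/def2-SVP in the gas phase. On this height, the blind forecast of 75.0 kcal/mol for the barrier in electronic energy above the minimum at the reactant end of the path at ωB97M-V/def2-TZVP//B3LYP-D3(BJ)/def2-SVP in the gas phase lies 3.4 kcal/mol under the calculated value.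

How far have the bonds come at the top? A word on terms: by bond order is meant the Wiberg bond order in the IAO basis, by charge the IAO charge, at B3LYP-D3(BJ)/def2-SVP. The migrating carbon keeps a C1-C3 bond order of 0.26 at the transition state and has a C3-C6 bond order of 0.40. Counted as progress, C1-C3 has made 74% of its change in bond order, while C3-C6 has made 44% of its change in bond order. On average the two forming and breaking bonds stand at 59% of their change in bond order. The backbone takes part as well, with a C1-N4 bond order of 1.47 and a C6-N8 bond order of 1.38.

That leaves the place of the saddle point along the path: the blind forecast that the transition state would be late does not hold: this is a central transition state.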